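`CC1(C2OCCO2)C[C:6](=[O+:7][O-:8])C1`

A: The reacting atoms are C6, O7 and O8 in `CC1(C2OCCO2)C[C:6](=[O+:7][O-:8])C1>>CC1(C2OCCO2)C[C:6]2(C1)[O:7][O:8]2`. C6 is a member of a four-membered carbon ring, and both of its ring neighbours are methylene groups. The remaining ring carbon carries a methyl group and a five-membered ring with two oxygen atoms in it.

B: Those two ring oxygens carry no labels, and the bonds that change lie elsewhere. On the left, C6 is double-bonded to O7. O7 bears the formal positive charge, and O8, the terminal atom of the chain, bears the formal negative charge.

A: On the right, C6, O7 and O8 make up a three-membered ring, and C6 is the spiro centre shared with the four-membered ring. Both oxygen atoms are neutral as drawn. O7 and O8 stay joined on both sides. So C6-O8 forms, and C6-O7 drops to a single bond.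

B: As drawn, from left to right, this step is a closure of a carbonyl oxide to a dioxirane.

A: Let us follow the path from the reactant end. The setting, unless another is named: electronic energy, B3LYP-D3(BJ)/def2-SVP, the gas phase, with a barrier measured from the minimum at the reactant end of the path. Bond orders are Wiberg bond orders in the IAO basis. Take the atoms C6 and O8: once 4% of the stretch of the path in which the bonds change lies behind, the electronic energy at B3LYP-D3(BJ)/def2-SVP in the gas phase has come to 19.2 kcal/mol above the minimum at the reactant end of the path; C6-O8 measures 1.99 Å (bond order 0.34).

B: Where does the transition state lie?

A: The transition state is reached at 6% of the stretch of the path in which the bonds change.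

B: How high is the barrier?

A: The climb comes out as a barrier of 19.3 kcal/mol above the minimum at the reactant end of the path, in electronic energy at B3LYP-D3(BJ)/def2-SVP in the gas phase. Beside it stands a barrier of 16.8 kcal/mol above the minimum at the reactant end of the path, in electronic energy at ωB97M-V/def2-TZVP//B3LYP-D3(BJ)/def2-SVP in the gas phase.

B: How far has the bond change come at the transition state?

A: Judged by how far the bond change has come at the transition state, 11% (under 40% early, over 60% late), the transition state is early; the per cent of the stretch says where it lies on the way, which is another measure. Along the path the bonds change in one stage.

B: And what does the forming ring look like further along the path?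

A: Look again at C6-O8: once 24% of the stretch of the path in which the bonds change lies behind, the electronic energy at B3LYP-D3(BJ)/def2-SVP in the gas phase has come to 17.9 kcal/mol above the minimum at the reactant end of the path; C6-O8 measures 1.88 Å (bond order 0.49). From the point at 24% of that stretch the energy has 39.5 kcal/mol yet to fall to the minimum at the product end of the path. The calculation gives a -21.6 kcal/mol reaction energy between the minima at the two ends of the path, in electronic energy at B3LYP-D3(BJ)/def2-SVP in the gas phase.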